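I start with the drawing. One reaction is `COC(=O)C[N+:8](=[CH2:6])[O-:3].C1C[CH:1]=[CH:5]1>>COC(=O)C[N:8]1[CH2:6][C@H:5]2CC[C@H:1]2[O:3]1`. The other is `c1ccc([N+:8](=[CH2:6])[O-:3])cc1.C1C[CH:1]=[CH:5]1>>c1ccc([N:8]2[CH2:6][C@H:5]3CC[C@H:1]3[O:3]2)cc1`. Each pairs a nitrone with cyclobutene. In the nitrone, N8 stands in the middle, with C6 on one side and O3 on the other. C6 is a bare methylene end. O3 carries no group. In cyclobutene, C1 and C5 are the two alkene carbons, and each carries one hydrogen. I mark the bonds. C6-C5 forms. O3-C1 forms. C6-N8 drops to a single bond. C5-C1 drops to a single bond. The product holds a five-membered ring fused to a four-membered ring.

Now the one change. It sits on N8. In one member N8 bears a (methoxycarbonyl)methyl group, a methylene carrying the ester. In the other N8 bears a phenyl ring. Neither forming bond touches N8. The group stands on the atom next to C6 and O3, the two dipole ends that gain a bond.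

What should that group do? The forecaster reasoned that the phenyl ring would conjugate with the dipole. It expected this delocalization to settle the separated nitrone. It expected part of that delocalization to be lost on the way to the transition state. The ester-bearing group would have no such conjugation to lose. The forecaster concluded that the (methoxycarbonyl)methyl member would have the lower barrier, and it guessed a size for the gap.

Unless something else is named, barriers are counted from the separated molecules and given in electronic energy, in the gas phase, at ωB97M-V/def2-TZVP//B3LYP-D3(BJ)/def2-SVP. The blind forecast that the (methoxycarbonyl)methyl member would have the lower barrier does not hold: the barrier in electronic energy above the separated molecules at ωB97M-V/def2-TZVP//B3LYP-D3(BJ)/def2-SVP in the gas phase for the phenyl member, 7.5 kcal/mol, is lower than that for the (methoxycarbonyl)methyl member, 9.2 kcal/mol. On the size of the gap, the blind forecast of 2.0 kcal/mol for the gap by which the (methoxycarbonyl)methyl member would lie below the other, both barriers taken in electronic energy above the separated molecules at ωB97M-V/def2-TZVP//B3LYP-D3(BJ)/def2-SVP in the gas phase, came out 3.7 kcal/mol too large.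

I write the effect down once. With the group on N8 as the one change, the calculation finds that the barrier in electronic energy above the separated molecules at ωB97M-V/def2-TZVP//B3LYP-D3(BJ)/def2-SVP in the gas phase of the (methoxycarbonyl)methyl member lies 1.7 kcal/mol above that of the phenyl member.

Next I look at each transition state. In each member the reacting atoms form a ring of five atoms, and the shape is exo. By bond order is meant the Wiberg bond order in the IAO basis, at B3LYP-D3(BJ)/def2-SVP. How far have C6-C5 and O3-C1 come in each member? The transition state is early in both members. The two members are about the same in the mean share of their change in bond order that the two forming bonds have made, the share of its change in bond order that C6-C5 has made, the share of its change in bond order that O3-C1 has made and the synchronicity, all at the transition state.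

Where does the step end? In the calculation, the reaction energy in electronic energy between the separate, relaxed molecules of the two sides at ωB97M-V/def2-TZVP//B3LYP-D3(BJ)/def2-SVP in the gas phase for the phenyl member, -47.0 kcal/mol, and that for the (methoxycarbonyl)methyl member, -46.4 kcal/mol, are about the same.

I close on a second computed pair of barriers: the barrier in electronic energy above the separated molecules at B3LYP-D3(BJ)/def2-SVP in the gas phase for the phenyl member, 1.9 kcal/mol, is lower than that for the (methoxycarbonyl)methyl member, 3.2 kcal/mol.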